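`Fc1c(F)c(F)c(-[c:3]2[n:8][n:9][n:7](-c3ccccc3)[n:4]2)c(F)c1F`

Trust nothing yet; start with what is drawn. What sits on the reacting atoms? C3 carries a pentafluorophenyl group, N7 carries a phenyl group, and N4, N8 and N9 carry no substituent. The central ring of the reactant has five atoms. Going round it, C3 is bonded to N8, N8 to N9, N9 to N7, N7 to N4 and N4 to C3.

The step as drawn: `Fc1c(F)c(F)c(-[c:3]2[n:8][n:9][n:7](-c3ccccc3)[n:4]2)c(F)c1F>>Fc1c(F)c(F)c([C:3]#[N+:4][N-:7]c2ccccc2)c(F)c1F.[N:8]#[N:9]`.

The step drawn here, read from left to right, is a loss of dinitrogen from a 2,5-disubstituted tetrazole to a nitrile imine.

Two bonds break, C3-N8 and N7-N9. N8 and N9 leave as `N#N`, and C3, N4 and N7 stay in the chain of `Fc1c(F)c(F)c(C#[N+][N-]c2ccccc2)c(F)c1F`.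

What should one expect from these structures? The forecaster reasoned that the ring would give up its stabilisation and that dinitrogen would be complete only at the end of the step. The forecaster argued that neither the pentafluorophenyl group nor the phenyl group would change the character of the step drastically. The forecaster expected the barrier to stay close to that of the parent case. The forecaster judged C3-N8 the stronger bond and N7-N9 the weaker one. The forecaster reasoned that the phenyl group on N7 would ease the gathering of charge there. N7-N9 was expected to lengthen first, and C3-N8 should follow. The forecaster pictured a transition state that had lost much of the ring's stabilisation while the nitrogen molecule was still unformed. That transition state should stand central, and the path should run in one stage.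

Barriers are counted from the minimum at the reactant end of the path; unless something else is named they are given in electronic energy, in the gas phase, at B3LYP-D3(BJ)/def2-SVP. By bond order is meant the Wiberg bond order in the IAO basis, by charge the IAO charge.

Where do C3-N8 and N7-N9 stand on the way up? In the calculation, at 52% of the stretch of the path in which the bonds change the electronic energy at B3LYP-D3(BJ)/def2-SVP in the gas phase is 34.8 kcal/mol above the minimum at the reactant end of the path, with C3-N8 at 1.57 Å (bond order 0.84), N7-N9 at 2.17 Å (0.38).

Which of these two bonds moves first? The blind forecast that N7-N9 would change before C3-N8 along the path holds: along the path C3-N8 lags behind N7-N9. For N7-N9, N7-N9 reaches half of its change at 28% of the stretch of the path in which the bonds change; for C3-N8, C3-N8 reaches half of its change at 57% of that stretch.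

And the saddle point itself, where does it lie? On the computed path, the transition state comes at 62% of that stretch. Is that a central position? The blind forecast that the transition state would be central does not hold: judged by how far the bond changes have come, the transition state is late.

How high does that saddle point stand? The calculation gives a 37.5 kcal/mol barrier in electronic energy above the minimum at the reactant end of the path at B3LYP-D3(BJ)/def2-SVP in the gas phase. Beside it stands a 46.9 kcal/mol barrier in electronic energy above the minimum at the reactant end of the path at ωB97M-V/def2-TZVP//B3LYP-D3(BJ)/def2-SVP in the gas phase. The blind forecast of 40.0 kcal/mol for the barrier in electronic energy above the minimum at the reactant end of the path at B3LYP-D3(BJ)/def2-SVP in the gas phase was 2.5 kcal/mol too high.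

Does the path pause anywhere on the way? The blind forecast that the path would run in one stage does not hold: the path runs in two stages through a single transition state, with no minimum between them.

What is left of C3-N8 and N7-N9 further along? By the calculation, at 97% of the stretch of the path in which the bonds change the electronic energy at B3LYP-D3(BJ)/def2-SVP in the gas phase is 25.8 kcal/mol above the minimum at the reactant end of the path, with C3-N8 at 2.37 Å (bond order 0.08), N7-N9 at 2.50 Å (0.07). At 97% of that stretch the path is not yet at its end: the energy there lies 10.5 kcal/mol above the minimum at the product end of the path. The calculation finds a 15.3 kcal/mol reaction energy in electronic energy between the minima at the two ends of the path at B3LYP-D3(BJ)/def2-SVP in the gas phase.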